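Start with what is drawn. The reactant `N[C:4](CO[CH2:6]O)=[O:5]` is a short open chain. At one end sits a primary amide: C4 carries the amino group, the carbonyl oxygen O5 and a methylene group. That methylene is joined through an ether oxygen to C6, and C6 itself bears a hydroxyl group and the hydrogen H6. The product `N[C:4]1([OH:5])CO[CH:6]1O` is a ring of four atoms as drawn, made up of C4, the methylene carbon, the ether oxygen and C6. To get there, C6-C4 forms, O5-H6 forms and C6-H6 breaks, while C4-O5 drops to a single bond. The atoms C6, H6, O5 and C4 are the ones that trade partners.

What would one expect from these structures alone? The forecaster reasoned that nothing in the molecule helps the hydrogen across to oxygen in so tight an arrangement. It reasoned that the amino group on C4 would make that carbon a poorer partner for the incoming C6. The oxygens on C6 were thought to help the hydrogen leave, but the forecaster judged that this could not make up for the rest. A very high barrier was therefore expected. On sequence, the forecaster argued that C6-H6 would have to stretch a good deal before H6 could reach O5, so that O5-H6 should change after it. The forecaster pictured a compact, ring-like transition state with the hydrogen almost handed over, and it expected that state to come late. The forecaster thought that no hidden intermediate would appear and that everything should happen in a single stage.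

Now to the computed path, with two conventions up front. For the energies, the level is B3LYP-D3(BJ)/def2-SVP in the gas phase and the energies are given in electronic energy, unless something else is named; a barrier is counted from the minimum at the reactant end of the path. For the bonds, by bond order is meant the Wiberg bond order in the IAO basis.

The place to look at the start of the stretch is H6, still attached to its carbon, and the gap between the two carbons: at 1% of the stretch of the path in which the bonds change the electronic energy at B3LYP-D3(BJ)/def2-SVP in the gas phase is 29.2 kcal/mol above the minimum at the reactant end of the path, with C6-C4 at 2.51 Å (bond order 0.00), O5-H6 at 1.63 Å (0.07), C6-H6 at 1.16 Å (0.84).

Next comes the top of the path. Where does it lie? By the calculation's own measure, the transition state lies at 24% of the stretch of the path in which the bonds change. On that position, the blind forecast that the transition state would be late does not hold: judged by how far the bond changes have come, the transition state is central. The height at this point comes out as an 81.0 kcal/mol barrier in electronic energy above the minimum at the reactant end of the path at B3LYP-D3(BJ)/def2-SVP in the gas phase. A single-point check on the same geometry returns an 81.4 kcal/mol barrier in electronic energy above the minimum at the reactant end of the path at ωB97M-V/def2-TZVP//B3LYP-D3(BJ)/def2-SVP in the gas phase. Set against this height, the blind forecast of 62.0 kcal/mol for the barrier in electronic energy above the minimum at the reactant end of the path at B3LYP-D3(BJ)/def2-SVP in the gas phase lies 19.0 kcal/mol under the calculated value.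

Do the two bonds to H6 change one after the other? C6-H6 reaches half of its change at 16% of the stretch of the path in which the bonds change, and O5-H6 reaches half of its change at 17% of that stretch. The blind forecast that C6-H6 would change before O5-H6 along the path does not hold: along the path C6-H6 and O5-H6 change together. For the carbon-carbon bond, C6-C4 reaches half of its change at 41% of the stretch of the path in which the bonds change.

What about the number of stages? Regarding the overall shape, the blind forecast that the path would run in one stage holds: the path runs in one stage.

Past the top, the thing left to watch is the distance between C6 and C4 on the product side of the path: at 76% of the stretch of the path in which the bonds change the electronic energy at B3LYP-D3(BJ)/def2-SVP in the gas phase is 62.0 kcal/mol above the minimum at the reactant end of the path, with C6-C4 at 2.03 Å (bond order 0.66), O5-H6 at 0.96 Å (0.85), C6-H6 at 2.31 Å (0.00).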